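`COC(=O)[C:9]#[N+:1][N-:2]C.C1CC1[N:5]=[CH2:3]`

The ring of five atoms in which the bonds change, C9, N1, N2, C3 and N5, is assembled from the two molecules of `COC(=O)[C:9]#[N+:1][N-:2]C.C1CC1[N:5]=[CH2:3]>>COC(=O)[C:9]1=[N:1][N:2](C)[CH2:3][N:5]1C1CC1`. As drawn, from left to right, this step is a 1,3-dipolar cycloaddition of a nitrile imine to an imine. The nitrile imine on the left contributes a chain of three ring atoms: C9, N1 and N2. As drawn, N1 carries a formal positive charge, N2 carries a formal negative charge, and a triple bond joins C9 to N1. C9 bears a methyl ester group and N2 bears a methyl group. The imine contributes the other two ring atoms: C3 is a methylene end, doubly bonded to N5, and N5 bears a cyclopropyl group. On the product side stands one neutral molecule, a five-membered ring of three nitrogen atoms and two carbon atoms. Two bonds are new in it, each linking an atom of one reactant to an atom of the other: C9-N5 joins the carbon bearing the ester group to the imine nitrogen, and N2-C3 joins the methylated nitrogen to the methylene carbon. N5-C3 drops to a single bond. C9-N1 is drawn as a double bond on the product side, and both formal charges are gone. Neither of these two pairs of atoms comes apart: what is gone at each is one bond of the multiple link. A reaction energy here is the product side's energy less the reactant side's, taken between the separate, relaxed molecules of the two sides; the class is one in which two molecules become one; geometries, harmonic frequencies and energies are all computed at B3LYP-D3(BJ)/def2-SVP in the gas phase; 298.15 K, every species an ideal gas at 1 atm. The electronic reaction energy of this step, -60.9 kcal/mol, becomes -41.7 kcal/mol in free energy: the correction amounts to +19.2 kcal/mol. The entropy term alone comes to +15.7 kcal/mol: the product is one molecule where two moved and turned freely, and that motion is now vibration; beside the entropy term stands +3.5 kcal/mol of zero-point energy and thermal enthalpy. Taking every class together, over 22,021 computed steps in which two molecules become one, none larger than 28 non-hydrogen atoms, the middle one of the corrections is +18.1 kcal/mol; four in five stay between +16.1 kcal/mol and +19.7 kcal/mol; for a similar step of a class not counted here: add 18.1 kcal/mol to its electronic reaction energy; margin 2.0 kcal/mol. The margin is too narrow for some kinds of joining, though, whose correction is only about 15 kcal/mol. Counting this class alone, 49 steps give a median correction of +19.2 kcal/mol, four in five between +18.1 kcal/mol and +20.5 kcal/mol; the step told here stands inside that range. The finer rule puts the reaction energy in free energy of a further step of the class at its electronic reaction energy plus 19.2 kcal/mol, margin 1.3 kcal/mol, as far as that range reaches from the median; what the margin covers is the correction's spread, not the error of a reaction energy. On this step the coarser rule gives -42.8 kcal/mol against -41.7 kcal/mol computed: 1.1 kcal/mol apart, inside the coarser rule's margin of 2.0 kcal/mol. With the class's median, -60.9 kcal/mol plus 19.2 kcal/mol, the estimate for this step, -41.7 kcal/mol, meets the computed value to the tenth; on this step the class's rule is the closer of the two.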